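`c1ccc(C[C@@H:7]2[CH:9]=[CH:8][O:2]2)cc1`

How much does the barrier of this ring opening depend on the calculation behind it?

Start with what stands on the atoms that take part, and with the drawing itself: a benzyl group sits on C7, hydrogen alone sits on C8 and C9, and the step is `c1ccc(C[C@@H:7]2[CH:9]=[CH:8][O:2]2)cc1>>c1ccc(C/[CH:7]=[CH:9]/[CH:8]=[O:2])cc1`.

As drawn, from left to right, this step is a four-electron ring opening of a 2H-oxete.

Take the reactant in turn. Its ring has four atoms: going round, O2, C7, C9 and C8, with C8 bonded back to O2. The oxygen O2 therefore bears two carbons, C7 and C8, and carries no hydrogen. C7 is the one saturated carbon of the ring. It bears one hydrogen and the benzyl group beside its two ring bonds, and it is a stereocentre as drawn. C9 and C8 share the ring's double bond, and each of them has one hydrogen. The phenyl ring stands one methylene away from C7, and neither the phenyl ring nor the methylene has a bond that changes in this step.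

Now the changes. The O2-C7 bond breaks, and the ring is opened to a chain. O2-C8 rises to a double bond, and C8 now bears O2 and its hydrogen as an aldehyde. C9-C7 rises to a double bond, drawn trans, and C8-C9 drops to a single bond. C7 is no longer a stereocentre. Reactant and product are isomers, and no hydrogen moves from one atom to another.

Geometries from B3LYP-D3(BJ)/def2-SVP; on them electronic energies in the gas phase, barriers from the reactant at its lowest located minimum.

From B3LYP-D3(BJ)/def2-SVP to B3LYP-D3(BJ)/def2-TZVP this step's barrier goes from 22.8 kcal/mol to 20.7 kcal/mol: by -2.1 kcal/mol.

Over 206 steps of the class, computed alike, that change has a median of -1.8 kcal/mol; its middle eight tenths run from -2.4 kcal/mol to -1.3 kcal/mol: this step lies inside that span.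

The barrier at B3LYP-D3(BJ)/def2-SVP with the class's median added came within 0.6 kcal/mol of the barrier at B3LYP-D3(BJ)/def2-TZVP in eight of ten or more of these steps: allow for as much on a next step of the class.

For this step the sum is 21.0 kcal/mol and the barrier at B3LYP-D3(BJ)/def2-TZVP 20.7 kcal/mol: 0.3 kcal/mol apart, within the allowance.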